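What the forecaster had on the board was this much: the structures, the bonds that change, the level, the medium and the question asked. It had no energy, no length and no bond order from the calculation. Let us put the same step in front of ourselves: `COc1ccc([C@@H:1]([CH:4]=[CH2:6])[O:2][C:8](C(F)(F)F)=[NH:7])cc1>>COc1ccc(/[CH:1]=[CH:4]\[CH2:6][NH:7][C:8](C(F)(F)F)=[O:2])cc1`. As drawn, from left to right, this step is a [3,3]-sigmatropic rearrangement of an allylic imidate to an amide (the Overman type).

We read the left side from the aryl carbon. C1 carries the para-methoxyphenyl ring, an alkene unit running through C4 to C6, and O2. O2 joins C8, which bears the trifluoromethyl group and a double bond to N7. A chain of six atoms thus runs from N7 through C8, O2, C1 and C4 to C6. On the right, N7 is bonded to C6 and to C8, O2 is the carbonyl oxygen on C8, and the double bond lies between C1 and C4. So N7-C6 forms and O2-C1 breaks. Along the chain, C8-O2 rises to a double bond, N7-C8 drops to a single bond, C1-C4 rises to a double bond and C4-C6 drops to a single bond.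

Now we follow the forecaster from those structures. The forecaster reasoned that the trifluoromethyl group on C8 would polarize O2-C1 and ease its cleavage. It reasoned that the para-methoxyphenyl group on C1 would stabilize positive character developing there. The forecaster pictured a transition state with the breaking bond stretched beyond a normal single bond and the forming bond still long. It guessed one length for each of the two bonds. The forecaster expected a barrier below that of an unactivated aliphatic imidate because the bond changes looked polarized and asymmetric. The forecaster reasoned that the new carbonyl would make the step strongly exothermic, and it inferred an early transition state from that.

We take the geometry next, beginning with the breaking bond. The calculation starts us at O2-C1 at 1.46 Å at the reactant end of the path. The saddle point has O2-C1 at 2.09 Å at the transition state, and the forecast of 2.00 Å for O2-C1 turned out 0.09 Å too short, which counts as a hit.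

Now we cross to the forming bond. The optimised path ends with N7-C6 at 1.45 Å at the product end of the path, and its saddle point has N7-C6 at 2.38 Å at the transition state. The forecast of 2.30 Å for N7-C6 turned out 0.08 Å too short, which counts as a hit.

With the geometry on the board, we can turn to energies. Unless something else is named, an energy here is an enthalpy at PBE0-D3(BJ)/def2-TZVP on geometries from B3LYP-D3(BJ)/def2-SVP in the gas phase and a barrier is counted from the reactant at its lowest located minimum. The path computed for this step runs through the chair saddle point. For the two ends of the step, the calculation gives a reaction energy of -19.4 kcal/mol between the reactant and the product, each at its lowest located minimum, in enthalpy at PBE0-D3(BJ)/def2-TZVP//B3LYP-D3(BJ)/def2-SVP in the gas phase. The climb between them comes out as a barrier of 29.9 kcal/mol above the reactant at its lowest located minimum, in enthalpy at PBE0-D3(BJ)/def2-TZVP//B3LYP-D3(BJ)/def2-SVP in the gas phase. The blind forecast of 24.0 kcal/mol for the barrier in enthalpy above the reactant at its lowest located minimum at PBE0-D3(BJ)/def2-TZVP//B3LYP-D3(BJ)/def2-SVP in the gas phase turned out 5.9 kcal/mol too low.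

That leaves the electrons at the saddle point, and we need our measures defined. By bond order is meant the Wiberg bond order in the IAO basis, by charge the IAO charge, at B3LYP-D3(BJ)/def2-SVP. The two bonds we began with stand at N7-C6 with a bond order of 0.21 at the transition state and O2-C1 with a bond order of 0.29. Around C8, the same structure has C8-O2 with a bond order of 1.39 and N7-C8 with a bond order of 1.57. Among the allyl carbons, it has C1-C4 with a bond order of 1.32 and C4-C6 with a bond order of 1.61.

Let us also compare two atoms between the reactant and the saddle point. The calculation places -0.32 e on O2 at the reactant end of the path and -0.47 e on O2 at the transition state. The same comparison at the alkene end gives -0.28 e on C6 at the reactant end of the path and -0.17 e on C6 at the transition state.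

How far has each bond come by the saddle point? N7-C6 has made 22% of its change in bond order, and O2-C1 has made 67% of its change in bond order. The two forming and breaking bonds have made 44% of their change in bond order on average, with a synchronicity of 0.49 at the transition state. At the transition state, N7-C6 is less advanced than O2-C1. The path runs in one stage, and along the path N7-C6 lags behind O2-C1. On where the saddle point stands between the two ends, the blind forecast that the transition state would be early does not hold: the transition state is central.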